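Look with me at the two molecules as drawn. The diene is `F/[CH:2]=[CH:8]/[CH:1]=[CH2:9]`: a fluorine atom sits on C2, one end of the four-carbon chain, while the other end, C9, is a plain methylene. Its partner is `C=CC(=O)[CH:3]=[CH2:4]`: the alkene C3 and C4 hangs on a carbonyl carbon through C3, and that carbonyl carries a second vinyl group which takes no part. What has to happen to reach `C=CC(=O)[C@H:3]1[C@@H:2](F)[CH:8]=[CH:1][CH2:9][CH2:4]1`? Two bonds form, C9-C4 and C2-C3. C9-C1, C8-C2 and C4-C3 each drop to a single bond, and C1-C8 rises to a double bond. The product then holds C3, with its acyl group, next to C2, with its fluorine, in a six-membered ring.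

At the saddle point the reacting atoms form a ring of six, and its shape is endo, with the diene s-cis. All structures were optimised at B3LYP-D3(BJ)/def2-SVP; every other level only supplies an energy on those structures.

Now the questions. How high is the barrier at the geometry's own level? What number does each of the other levels attach to it? And what does the reaction energy come to?

One convention before any number: unless something else is named, an energy here is an electronic energy at B3LYP-D3(BJ)/def2-SVP in the gas phase, and a barrier is counted from the separated molecules.

For the climb, with the saddle point and the minima on both sides kept as optimised at B3LYP-D3(BJ)/def2-SVP, the barrier in electronic energy above the separated molecules in the gas phase comes to 7.1 kcal/mol at B3LYP-D3(BJ)/def2-SVP, 16.9 kcal/mol at B3LYP/def2-SVP, 8.2 kcal/mol at PBE0-D3(BJ)/def2-TZVP, 13.8 kcal/mol at ωB97X-D/6-311+G(d,p), 11.3 kcal/mol at ωB97X-D/def2-SVP and 15.0 kcal/mol at ωB97X-D/def2-TZVP.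

And the way from reactants to product? At the geometry's own level you get a reaction energy of -45.5 kcal/mol in electronic energy between the separate, relaxed molecules of the two sides at B3LYP-D3(BJ)/def2-SVP in the gas phase. Leave the correction term off and you find a reaction energy of -37.2 kcal/mol in electronic energy between the separate, relaxed molecules of the two sides at B3LYP/def2-SVP//B3LYP-D3(BJ)/def2-SVP in the gas phase. Next in line stands a reaction energy of -48.2 kcal/mol in electronic energy between the separate, relaxed molecules of the two sides at PBE0-D3(BJ)/def2-TZVP//B3LYP-D3(BJ)/def2-SVP in the gas phase. The remaining family of three starts with a reaction energy of -46.9 kcal/mol in electronic energy between the separate, relaxed molecules of the two sides at ωB97X-D/6-311+G(d,p)//B3LYP-D3(BJ)/def2-SVP in the gas phase. Then comes a reaction energy of -52.4 kcal/mol in electronic energy between the separate, relaxed molecules of the two sides at ωB97X-D/def2-SVP//B3LYP-D3(BJ)/def2-SVP in the gas phase. The list closes with a reaction energy of -44.6 kcal/mol in electronic energy between the separate, relaxed molecules of the two sides at ωB97X-D/def2-TZVP//B3LYP-D3(BJ)/def2-SVP in the gas phase.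

How does each barrier stand against the geometry's own level? Take them in the same order. Set against B3LYP-D3(BJ)/def2-SVP, B3LYP/def2-SVP//B3LYP-D3(BJ)/def2-SVP raises the barrier, counted from the separated molecules, by 9.8 kcal/mol, both in electronic energy in the gas phase. Set against B3LYP-D3(BJ)/def2-SVP, PBE0-D3(BJ)/def2-TZVP//B3LYP-D3(BJ)/def2-SVP raises the barrier, counted from the separated molecules, by 1.2 kcal/mol, both in electronic energy in the gas phase. Set against B3LYP-D3(BJ)/def2-SVP, ωB97X-D/6-311+G(d,p)//B3LYP-D3(BJ)/def2-SVP raises the barrier, counted from the separated molecules, by 6.7 kcal/mol, both in electronic energy in the gas phase. Set against B3LYP-D3(BJ)/def2-SVP, ωB97X-D/def2-SVP//B3LYP-D3(BJ)/def2-SVP raises the barrier, counted from the separated molecules, by 4.3 kcal/mol, both in electronic energy in the gas phase. Set against B3LYP-D3(BJ)/def2-SVP, ωB97X-D/def2-TZVP//B3LYP-D3(BJ)/def2-SVP raises the barrier, counted from the separated molecules, by 7.9 kcal/mol, both in electronic energy in the gas phase.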